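Let us draw the step on the board and read what sits where: `C1CC(/[CH:2]=[S+:9]/[O-:7])C1.CC(=O)[C:5]#[CH:1]>>CC(=O)[C:5]1=[CH:1][C@@H:2](C2CCC2)[S:9][O:7]1`. In the left partner C2 carries a hydrogen and a cyclobutyl ring, and it is double-bonded to S9. Sulfur stands between C2 and O7, with a formal plus charge on S9 and a formal minus charge on O7. In the right partner C1 is the end of the alkyne and carries a hydrogen, while C5 carries the acetyl group. On the product side we count five ring atoms: C2, C1, C5, O7 and S9. The new bonds are C2-C1 and O7-C5, while C2-S9 drops to a single bond and C1-C5 drops to a double bond.

The step drawn here, read from left to right, is a 1,3-dipolar cycloaddition of a sulfine (a thiocarbonyl oxide) to an alkyne.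

What would a forecaster make of this from the drawing alone? The forecaster reasoned that the acetyl group would lower the barrier by bringing the orbitals of the alkyne closer in energy to those of the sulfine. The cyclobutyl group on C2 was thought to help in the same direction. For the overall energy, the forecaster argued that the weak carbon-sulfur pi bond and one alkyne pi bond would be exchanged for a new carbon-carbon bond and a new carbon-oxygen bond. It expected the weak sulfur-oxygen bond in the ring and the lost stabilisation of the dipole to temper that gain. It concluded that the net change should be clearly downhill.

To put figures on the board we first fix our convention: the level is ωB97M-V/def2-TZVP//B3LYP-D3(BJ)/def2-SVP in the gas phase and the energies are given in electronic energy, unless something else is named; a barrier is counted from the separated molecules. The calculation gives a 17.9 kcal/mol barrier in electronic energy above the separated molecules at ωB97M-V/def2-TZVP//B3LYP-D3(BJ)/def2-SVP in the gas phase. The blind forecast of 14.0 kcal/mol for the barrier in electronic energy above the separated molecules at ωB97M-V/def2-TZVP//B3LYP-D3(BJ)/def2-SVP in the gas phase was 3.9 kcal/mol too low.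

Now we ask where the count begins. The two partners can meet in a complex, and the same saddle point then carries a 24.1 kcal/mol barrier in electronic energy above the complex of the two partners at ωB97M-V/def2-TZVP//B3LYP-D3(BJ)/def2-SVP in the gas phase. Counted from the complex of the two partners the barrier in electronic energy at B3LYP-D3(BJ)/def2-SVP in the gas phase is 9.9 kcal/mol higher than counted from the separated molecules. Keep basis-set superposition in mind: with a double-zeta basis, partners that sit close use each other's basis functions, so the complex and the saddle point both come out a few kcal/mol too low relative to the separated molecules.

Next we keep the geometries and change the method. On the geometries optimised at B3LYP-D3(BJ)/def2-SVP, the saddle point's and those of the minima on both sides, the barrier in electronic energy above the separated molecules in the gas phase comes to 6.4 kcal/mol at B3LYP-D3(BJ)/def2-SVP, 14.4 kcal/mol at B3LYP-D3(BJ)/def2-TZVP, 15.0 kcal/mol at ωB97X-D/6-311+G(d,p), 11.8 kcal/mol at ωB97X-D/def2-SVP and 17.9 kcal/mol at ωB97M-V/def2-TZVP. We take the shifts one at a time. Set against B3LYP-D3(BJ)/def2-SVP, B3LYP-D3(BJ)/def2-TZVP//B3LYP-D3(BJ)/def2-SVP raises the barrier, counted from the separated molecules, by 8.0 kcal/mol, both in electronic energy in the gas phase. Set against B3LYP-D3(BJ)/def2-SVP, ωB97X-D/def2-SVP//B3LYP-D3(BJ)/def2-SVP raises the barrier, counted from the separated molecules, by 5.4 kcal/mol, both in electronic energy in the gas phase. Set against B3LYP-D3(BJ)/def2-SVP, ωB97X-D/6-311+G(d,p)//B3LYP-D3(BJ)/def2-SVP raises the barrier, counted from the separated molecules, by 8.6 kcal/mol, both in electronic energy in the gas phase.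

Last on the board come the continuum models. Going from the gas phase to a conductor-like polarizable continuum model of acetonitrile at B3LYP-D3(BJ)/def2-SVP, in electronic energy, raises the barrier, counted from the separated molecules, by 1.9 kcal/mol. Going from the gas phase to the SMD (solvation model based on density) continuum model of acetonitrile at B3LYP-D3(BJ)/def2-SVP, in electronic energy, raises the barrier, counted from the separated molecules, by 1.4 kcal/mol. Going from the gas phase to a conductor-like polarizable continuum model of toluene at B3LYP-D3(BJ)/def2-SVP, in electronic energy, raises the barrier, counted from the separated molecules, by 1.1 kcal/mol. Going from the gas phase to the SMD (solvation model based on density) continuum model of toluene at B3LYP-D3(BJ)/def2-SVP, in electronic energy, raises the barrier, counted from the separated molecules, by 1.2 kcal/mol.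

We end on where the step leads. The calculation has a reaction energy in electronic energy between the separate, relaxed molecules of the two sides at ωB97M-V/def2-TZVP//B3LYP-D3(BJ)/def2-SVP in the gas phase that comes to -56.8 kcal/mol. The blind forecast of -32.0 kcal/mol for the reaction energy in electronic energy between the separate, relaxed molecules of the two sides at ωB97M-V/def2-TZVP//B3LYP-D3(BJ)/def2-SVP in the gas phase was 24.8 kcal/mol too high. The path shows a reaction energy in electronic energy between the minima at the two ends of the path at ωB97M-V/def2-TZVP//B3LYP-D3(BJ)/def2-SVP in the gas phase that comes to -50.5 kcal/mol. We also note a reaction energy in electronic energy between the minima at the two ends of the path at B3LYP-D3(BJ)/def2-SVP in the gas phase that comes to -60.6 kcal/mol.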